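`F[C:6]F.CCC(=O)[C:4](C)=[CH2:1]>>CCC(=O)[C@:4]1(C)[C:6](F)(F)[CH2:1]1`

`F[C:6]F.C[C:4](C1CCC1)=[CH2:1]>>C[C@@:4]1(C2CCC2)[C:6](F)(F)[CH2:1]1`

The two reactions shown share their class: either one, taken from left to right as drawn, is an addition of a singlet carbene to an alkene (cyclopropanation).

The propanoyl member and the cyclobutyl member share their left-hand partner, a carbene whose carbon C6 is bonded to two fluorine atoms and to nothing else. Each left-hand side also holds an alkene with a double bond between the methylene carbon C1 and C4, and C4 bears a methyl group. Each right-hand side is one molecule, a cyclopropane whose ring atoms are C1, C4 and C6, with both fluorine atoms on C6. The new bonds on the right-hand side are C6-C1 and C6-C4. No bond between labelled atoms is gone: C1-C4 drops to a single bond. The one changed group stands on C4. In the propanoyl member it is a propanoyl group, attached to C4 through its carbonyl carbon; in the cyclobutyl member it is a cyclobutyl group, attached to C4 through a ring carbon. The group sits on this atom, one of those whose bonds change, on both sides of each reaction, and its attachment atom is bonded to neither C1 nor C6 on either side.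

The four numbers rest on the structures optimised in the gas phase; which member has the lower, that is the more negative, reaction energy is said only for differences above 1.0 kcal/mol; both reaction energies are defined alike: the difference between the separate, relaxed molecules of the two sides, with the left-hand side subtracted; the reaction energies compared are electronic ones, from the single level B3LYP-D3(BJ)/def2-SVP. The propanoyl member has a reaction energy of -54.2 kcal/mol in the gas phase, the cyclobutyl member one of -55.5 kcal/mol; the difference comes to 1.3 kcal/mol, and the lower value belongs to the cyclobutyl member. The propanoyl member's reaction energy in a conductor-like polarizable continuum model of acetonitrile amounts to -54.0 kcal/mol, the cyclobutyl member's to -55.4 kcal/mol; the difference comes to 1.4 kcal/mol, and the lower value belongs to the cyclobutyl member. On paper, the cyclobutyl member's reaction forwards and the propanoyl member's backwards add up to an exchange, whose energy is the cyclobutyl member's reaction energy less the propanoyl member's. Putting the conductor-like model of acetonitrile in place of the gas phase shifts the propanoyl member's reaction energy by +0.2 kcal/mol and the cyclobutyl member's by +0.1 kcal/mol; the difference was -1.3 kcal/mol and becomes -1.4 kcal/mol: a change of 0.1 kcal/mol. In this class, where 106 pairs of 78 reactions are counted, one reaction energy shifts by 0.4 kcal/mol and a pair's difference by 0.2 kcal/mol (median sizes); in eight pairs out of ten the difference changes by 0.5 kcal/mol at most; for the 65 pairs that can be ranked in the gas phase, the ranking in the conductor-like model of acetonitrile is the same in 64, reversed in none and too close to call in 1; this pair was itself counted. If a further pair from the class is to be judged, take the difference as it stands in the gas phase and use that value in the conductor-like model of acetonitrile: eight pairs out of ten stay within 0.5 kcal/mol; the lower member stays the lower in 64 of 65 pairs that can be ranked; the 0.2 kcal/mol of a difference compares with 0.4 kcal/mol for a reaction energy on its own: at least double; whether the continuum model is right in itself, these counts do not say. This pair: a change of 0.1 kcal/mol in the difference, within the 0.5 kcal/mol that covers eight pairs in ten; the ranking is the same both times: the cyclobutyl member lies lower in the gas phase and in the conductor-like model of acetonitrile.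

How often such an estimate holds was counted on some computed cases of the class; for further cases it may hold less often.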